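Let us start with what the forecaster could see, and what not. It had the drawn structures and the bonds that change in front of it, and no computed number. Here is what stands on the board: `[Br:6][CH2:7]CCC[N:8]([C@H](C(=O)N[C@H]1CC[C@H]2[C@@H]1CN(c1ccc(OC(F)(F)F)cc1)C2)CC(C)C)C>>C(F)(F)(F)Oc1ccc(N2C[C@@H]3[C@H](CC[C@@H]3C2)NC([C@@H]([N+:8]2(C)CCC[CH2:7]2)CC(C)C)=O)cc1.[Br-:6]`. The drawing shows a ring closure in which an amine displaces bromide from its own chain.

We read off the drawing that N8 carries a methyl group, the carbon bearing the amide, and a chain of four carbons that ends in C7. C7 holds Br6. N8-C7 forms and C7-Br6 breaks. The product has a new ring with a positively charged nitrogen, and bromide appears as an anion.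

So what did the forecaster make of this? The forecaster reasoned that charge would separate in this step and that this should cost energy. It thought the tether should lower the barrier by holding the nucleophile near C7. A ring closure of this size should allow a nearly collinear approach. N8 was expected to be a fairly basic amine, and C7 should be an open primary carbon. The forecaster argued that the amide hydrogen might reach the departing bromide and ease its charge. Against this, the branched carbon beside N8 and the neighbouring amide should make N8 a somewhat weaker nucleophile. The carbon-bromine bond was expected to stretch strongly before the departing bromide found support from the growing ammonium centre. The forecaster pictured the forming nitrogen-carbon bond as well developed at the saddle point. The forecaster concluded with one figure for the barrier and one length for each changing bond.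

Now we turn to the calculation. Behind both energies and geometries stands a neural network potential named OrbMol v2. For the energies, values are gas-phase electronic energy, counted from the minimum on the reactant side, if nothing else is said. The calculation finds a 26.2 kcal/mol barrier. The blind guess of 22.0 kcal/mol for the barrier ended up 4.2 kcal/mol too low. Across the whole step we note a reaction energy that comes to -10.6 kcal/mol from the first minimum to the last, with the products together as an ion pair. The path was traced from one initial conformer.

Next come the two bonds. The Wiberg bond orders were taken from GFN2-xTB. We put up a C7-Br6 bond order of 0.52 at the saddle point and an N8-C7 bond order of 0.35. Then the lengths, and we write C7-Br6 measuring 1.95 Å in the path's first minimum beside C7-Br6 of length 2.54 Å at the saddle point. The forecast of 2.58 Å for C7-Br6 ended up 0.04 Å too long. On the new bond, we set N8-C7 measuring 1.53 Å at the product end of the path beside N8-C7 at 2.02 Å at the saddle. The guess of 2.08 Å for N8-C7 proved 0.06 Å too long. The potential approximates ωB97M-V in def2-TZVPD.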